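Both paths start from one molecule, `COC/[CH:4]=[CH:2]\[O:1][CH2:9]/[CH:6]=[CH:3]/C`, and both work on the same six atoms. I read it from the middle outward. O1 carries C2 on one side, and C2 is double-bonded to C4, which bears a methoxymethyl group. On the other side O1 carries the methylene carbon C9, which leads to C6, and C6 is double-bonded to C3, which bears a methyl group. The two ends of that chain are C4 and C3. Bring them together and a ring closes through O1, C2, C4, C3, C6 and C9.

The bond changes are the same on both paths, all in one reaction step. C4-C3 forms and O1-C9 breaks. C2-O1 rises to a double bond, giving the aldehyde group. C9-C6 rises to a double bond, giving the vinyl group. C4-C2 drops to a single bond, and C6-C3 drops to a single bond.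

With the bonds identical, the fork lies in the shape of the ring of six reacting atoms. One path goes through a boat, `COC/[CH:4]=[CH:2]\[O:1][CH2:9]/[CH:6]=[CH:3]/C>>COC[C@@H:4]([C@H:3](C)[CH:6]=[CH2:9])[CH:2]=[O:1]`, and the other through a chair, `COC/[CH:4]=[CH:2]\[O:1][CH2:9]/[CH:6]=[CH:3]/C>>COC[C@H:4]([C@H:3](C)[CH:6]=[CH2:9])[CH:2]=[O:1]`. For anyone who wants this aldehyde, the stake is in the drawings of the products: `[CH2:9]=[CH:6][C@@H:3](C)[C@@H:4]([CH:2]=[O:1])COC` from the boat and `[CH2:9]=[CH:6][C@@H:3](C)[C@H:4]([CH:2]=[O:1])COC` from the chair. C3 is drawn alike in the two, and the configuration at C4 is opposite. The fork therefore runs between two stereoisomers.

That leaves three things to ask. What do the two saddle points look like? How high is each barrier? Do the two products differ in energy?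

Take the boat. Its optimised structure has C4-C3 at 2.48 Å and O1-C9 at 2.03 Å at the boat transition state. Now the chair, where the calculation finds C4-C3 at 2.45 Å and O1-C9 at 2.01 Å at the chair transition state.

Next come the heights. Energies are given in electronic energy at ωB97M-V/def2-TZVP//B3LYP-D3(BJ)/def2-SVP in the gas phase, unless something else is named, and a barrier is counted from the reactant at its lowest located minimum. Setting the two paths side by side, from the boat path to the chair path the barrier in electronic energy above the reactant at its lowest located minimum at ωB97M-V/def2-TZVP//B3LYP-D3(BJ)/def2-SVP in the gas phase goes down by 4.3 kcal/mol, from 35.3 kcal/mol to 31.0 kcal/mol. On these figures, the chair path is favoured over the boat path, of the paths computed.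

What sets the two saddle points apart? A yardstick comes in here: by bond order is meant the Wiberg bond order in the IAO basis, at B3LYP-D3(BJ)/def2-SVP. Measured that way, the two paths are about the same in the O1-C9 distance, the mean share of their change in bond order that the two forming and breaking bonds have made and the synchronicity, all at the transition state.

The next question concerns the inside of each ring. Of the bond being made and the bond being broken, which has moved on further? The calculation answers path by path: at the boat transition state, C4-C3 is less advanced than O1-C9, and at the chair transition state, O1-C9 is further along than C4-C3. And where does each saddle point stand along its own path? The transition state is central in both paths.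

Now the two aldehydes themselves, each set against the starting molecule. Here, the reaction energy in electronic energy between the separate, relaxed molecules of the two sides at ωB97M-V/def2-TZVP//B3LYP-D3(BJ)/def2-SVP in the gas phase on the boat path, -17.0 kcal/mol, and that on the chair path, -16.7 kcal/mol, are about the same.

A second pair of barriers stands beside the first: the barrier in electronic energy above the reactant at its lowest located minimum at B3LYP-D3(BJ)/def2-SVP in the gas phase on the boat path, 28.6 kcal/mol, is higher than that on the chair path, 24.2 kcal/mol.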